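`CC(C)(C)c1cc[c:9](-[c:6]2[n:4][o:8][c:7](=O)[o:5]2)cn1`

A: Begin at C6. It carries the six-membered nitrogen ring through C9, and it is bonded to N4 and O5 inside a five-membered ring.

B: What closes that ring?

A: N4 is bonded to O8, O8 to C7, and C7 to O5. C7 also carries a carbonyl oxygen outside the ring, so the carbonyl carbon stands between two ring oxygens, and the ring holds a nitrogen-oxygen link.

B: And the six-membered side?

A: C9 is separated from the ring nitrogen by one ring carbon. The tert-butyl group stands para to C9, on the carbon next to that nitrogen. It is remote from the reacting atoms, and no bond to it appears among those that change.

B: Then write out the step.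

A: As drawn, the reaction is `CC(C)(C)c1cc[c:9](-[c:6]2[n:4][o:8][c:7](=O)[o:5]2)cn1>>CC(C)(C)c1cc[c:9]([N:4]=[C:6]=[O:5])cn1.O=[C:7]=[O:8]`.

B: The aryl carbon has a new partner on the right-hand side. What must happen at C9?

A: C9-N4 forms and C9-C6 breaks, so the aryl carbon is attached to nitrogen in the product. C6 and N4 are bonded on both sides of the arrow.

B: And the ring?

A: It opens at two places: N4-O8 breaks and C7-O5 breaks. C6-O5 rises to a double bond, which completes the isocyanate chain of N4, C6 and O5. O8-C7 rises to a double bond, and C7 leaves with O8 and its carbonyl oxygen as carbon dioxide.

B: So three bonds break and one forms, and the drawn ring is absent from both products. All of this happens in the same step, across one saddle point. What does that saddle point cost?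

A: No structure was relaxed in a solvent: each number there rests on single points at the gas-phase geometries and is set against the gas phase; energies are electronic, at B3LYP-D3(BJ)/def2-SVP, the barrier counted from the minimum at the reactant end of the path; 0.5 kcal/mol or less counts as about the same.

B: For this migration of the aryl group from C6 to N4, the calculation arrives at a barrier of 41.8 kcal/mol in the gas phase.

A: With the conductor-like model, acetonitrile lowers the barrier by 0.3 kcal/mol; toluene lowers it by 0.2 kcal/mol: both count as about the same as in the gas phase.

B: With SMD, acetonitrile lowers the barrier by 0.4 kcal/mol; toluene lowers it by 0.2 kcal/mol: both count as about the same as in the gas phase.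

A: For each solvent the two continuum models, the conductor-like one and SMD, give barriers within 0.5 kcal/mol of each other.

B: By charge is meant the IAO charge.

A: The labelled atoms are the aryl carbon C9 and the atoms C6, N4, O5, O8 and C7 of the drawn heterocycle, and at them C9-N4 forms, C9-C6, N4-O8 and C7-O5 break, and C6-O5 and O8-C7 rise to double bonds. At the transition state the labelled atoms bear 0.35 e more charge, signs aside, than at the reactant end of the path.

B: Of every 100 steps computed alike whose labelled atoms bear over 0.10 e more charge, signs aside, at the transition state, acetonitrile in the conductor-like model lowers the barrier in 62, leaves it about the same in 21 and raises it in 17: this step is one of the 21 with about the same barrier; in SMD acetonitrile leaves this step's barrier about the same.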